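What does the step `C/[CH:1]=[N+:7](/C)[O-:2].CN(C)C(=O)[C:5]#[N:8]>>CN(C)C(=O)[C:5]1=[N:8][C@H:1](C)[N:7](C)[O:2]1` do to its reacting atoms, and what barrier does the calculation give it? On the left, the nitrone carries a methyl group and a hydrogen on C1 and a methyl group on N7; C1 and N7 are joined by a double bond, N7 bears the formal positive charge, and O2, bonded to N7, bears the formal negative charge. In the other molecule, C5 of the cyano group is bonded to the carbonyl carbon of a dimethylamide group, and N8 is the terminal nitrogen, joined to C5 by a triple bond.

As drawn, from left to right, this step is a 1,3-dipolar cycloaddition of a nitrone to a cyano group.

Two bonds form: C1-N8 joins the carbon end of the nitrone to the nitrogen of the cyano group, and O2-C5 joins its oxygen end to the carbon. C1-N7 drops to a single bond, and N8-C5 drops to a double bond. The product `C[C@H:1]1[N:8]=[C:5](C(=O)N(C)C)[O:2][N:7]1C` is a five-membered ring in which N7 and O2 carry no formal charge, C1 is a stereocentre and C5 bears the dimethylamide group.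

Each barrier stands above the separated molecules; barriers are told in electronic energy, at B3LYP-D3(BJ)/def2-SVP; a solvent model enters by single points alone, on the geometries optimised in the gas phase. In the gas phase this step's barrier is 7.0 kcal/mol; in a conductor-like polarizable continuum model of toluene it is 9.1 kcal/mol; that makes a shift of +2.1 kcal/mol. In the class as counted, 56 steps, the shift of the barrier has +2.2 kcal/mol as its median and +0.9 kcal/mol to +3.3 kcal/mol as the span of eight in ten; this step is one of the counted; it lies within that span. When a further step of the class is taken up, the barrier in the conductor-like model of toluene is estimated as the one in the gas phase plus 2.2 kcal/mol; the margin on that is 1.3 kcal/mol (so far does the span reach from its median); that margin is on the change of medium alone; more than half of the median shift is margin here (1.3 kcal/mol of 2.2 kcal/mol): the direction carries to a further step, the size much less so. This step's barrier by the rule is 7.0 kcal/mol plus 2.2 kcal/mol, which is 9.2 kcal/mol, and the calculation in the conductor-like model of toluene has 9.1 kcal/mol, so that 0.1 kcal/mol lies between the two, inside the margin; with nothing added the gap would be 2.1 kcal/mol.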